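`C/[N+:7]([CH2-:6])=[CH:1]\[C:9](C)=O.COC[C:3]#[C:8]C>>COC[C:3]1=[C:8](C)[CH2:6][N:7](C)[C@@H:1]1[C:9](C)=O`

`C/[N+:7]([CH2-:6])=[CH:1]\[C:9](C)=O.CC[C:3]#[C:8]C>>CC[C:3]1=[C:8](C)[CH2:6][N:7](C)[C@@H:1]1[C:9](C)=O`

Each of the two reactions drawn here, read from left to right, is a 1,3-dipolar cycloaddition of an azomethine ylide to an alkyne.

The two structures differ at one place: the group on C3 of the alkyne is methoxymethyl in the methoxymethyl member and ethyl in the ethyl member. In both groups a methylene carbon is bonded directly to C3; in the methoxymethyl member this carbon carries an oxygen that bears a methyl group, and in the ethyl member it carries a methyl group. C3 is itself a reacting atom, one that gains a bond, so the changed group sits directly on a reacting atom. The alkyne of each member carries a methyl group on C8, its other triple-bonded carbon. The azomethine ylide is the same molecule in both: N7 bears a methyl group and a positive charge as drawn, with a double bond to C1 and a single bond to the negatively charged methylene carbon C6; C1 carries an acetyl group through C9. Two bonds form, C1-C3 and C6-C8, and no bond breaks. C3-C8, a triple bond in the alkyne, is a double bond in the product, and C1-N7, a double bond in the ylide, is a single bond in the product. Each product is a neutral five-membered ring of N7, C1, C3, C8 and C6, with a stereocentre at C1.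

Both members' barriers are counted from the separated molecules; the energies at both levels rest on the geometries optimised at B3LYP-D3(BJ)/def2-SVP; no lower barrier is named where the two lie within 1.0 kcal/mol; the kind of energy and the medium stay the same throughout: electronic energy, in the gas phase. At B3LYP-D3(BJ)/def2-SVP, the methoxymethyl member has a barrier of 2.1 kcal/mol and the ethyl member one of 4.3 kcal/mol; the gap is 2.2 kcal/mol, and the lower barrier is the methoxymethyl member's. At B3LYP-D3(BJ)/def2-TZVP the calculation gives 5.0 kcal/mol for the methoxymethyl member and 7.3 kcal/mol for the ethyl member; the methoxymethyl member's is the lower by 2.3 kcal/mol. The methoxymethyl member's barrier moves by +2.9 kcal/mol from B3LYP-D3(BJ)/def2-SVP to B3LYP-D3(BJ)/def2-TZVP, the ethyl member's by +3.0 kcal/mol: the gap (the ethyl member's barrier less the methoxymethyl member's) goes from +2.2 kcal/mol to +2.3 kcal/mol and so moves by 0.1 kcal/mol. With 32 pairs of 41 reactions of this class counted, the median size of a barrier's move is 3.1 kcal/mol, that of a gap's move 0.2 kcal/mol; 0.4 kcal/mol or less is the move of eight gaps in ten; of the 16 pairs whose gap is called at B3LYP-D3(BJ)/def2-SVP, the order at B3LYP-D3(BJ)/def2-TZVP is the same in 16, the reverse in none and too close to call in none; this pair is one of those counted. When a further pair of the class is taken up, the gap at B3LYP-D3(BJ)/def2-TZVP is estimated as the gap at B3LYP-D3(BJ)/def2-SVP, plus or minus 0.4 kcal/mol in eight cases of ten; against a gap's 0.2 kcal/mol, a barrier's own median move is 3.1 kcal/mol: twice as much or more; these numbers leave aside how near either level comes to the truth. Worked on this pair: a move of 0.1 kcal/mol, within the allowance of 0.4 kcal/mol; the order of the two holds, with the methoxymethyl member the lower at B3LYP-D3(BJ)/def2-SVP as at B3LYP-D3(BJ)/def2-TZVP.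

How often such an estimate holds was counted on some computed cases of the class; for further cases it may hold less often.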